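`N#CC[N:7]=[N+:9]=[N-:2].CC[C:4]#[C:8]C>>CC[c:4]1[n:2][n:9][n:7](CC#N)[c:8]1C`

`N#CC[N:7]=[N+:9]=[N-:2].C[C:8]#[C:4]CO>>C[c:8]1[n:7](CC#N)[n:9][n:2][c:4]1CO`

The two reactions shown share their class: either one, taken from left to right as drawn, is a 1,3-dipolar cycloaddition of an azide to an alkyne.

One change separates the two: the ethyl member has an ethyl group on C4 of the alkyne, and the hydroxymethyl member has a hydroxymethyl group there. On the left-hand side of both stand two separate molecules: the azide, with the chain N7, N9, N2 and a cyanomethyl group on N7, and the alkyne, with the C4-C8 triple bond and a methyl group on C8. On the right-hand side of both stands one molecule, with a five-membered ring of C4, N2, N9, N7 and C8. Two bonds are new on the right: N7-C8 and N2-C4. Gone as drawn are the C4-C8 triple bond and the azide's N7-N9 double bond; each of these atom pairs remains bonded, now through a ring bond. The changed group sits directly on C4 on both sides, on an alkyne carbon at the left and on a ring carbon at the right, and C4 is an atom whose bonds change. In the ethyl member, a methylene carbon on C4 carries the end methyl group. In the hydroxymethyl member, a methylene carbon on C4 carries the hydroxyl oxygen.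

Neither the kind of energy nor the medium changes: each number is an electronic reaction energy in the gas phase; which member has the lower, that is the more negative, reaction energy is said only for differences above 1.0 kcal/mol; at neither level is a structure relaxed again: reactants and products stand as optimised at B3LYP-D3(BJ)/def2-SVP; for both members the reaction energy is taken between the separate, relaxed molecules of the two sides, right-hand side less left-hand side.

At B3LYP-D3(BJ)/def2-SVP the ethyl member shows a reaction energy of -73.7 kcal/mol, the hydroxymethyl member one of -76.1 kcal/mol; the difference comes to 2.4 kcal/mol, and the lower value belongs to the hydroxymethyl member.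

At B3LYP-D3(BJ)/def2-TZVP the reaction energy of the ethyl member is -65.7 kcal/mol and that of the hydroxymethyl member -66.8 kcal/mol, so that the hydroxymethyl member lies 1.1 kcal/mol lower.

The difference, the hydroxymethyl member's reaction energy less the ethyl member's, is what a formal exchange would cost or give: the hydroxymethyl member's reaction forwards together with the ethyl member's backwards.

On going from B3LYP-D3(BJ)/def2-SVP to B3LYP-D3(BJ)/def2-TZVP the reaction energy of the ethyl member shifts by +8.0 kcal/mol, the one of the hydroxymethyl member by +9.3 kcal/mol; the difference reads -2.4 kcal/mol at B3LYP-D3(BJ)/def2-SVP and -1.1 kcal/mol at B3LYP-D3(BJ)/def2-TZVP and so changes by 1.3 kcal/mol.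

The count for this class covers 420 pairs built from 327 reactions: the median sizes are 8.3 kcal/mol for the shift of a reaction energy and 0.5 kcal/mol for the change of a difference; in eight pairs out of ten the change stays at 0.9 kcal/mol or less; a lower member can be named at B3LYP-D3(BJ)/def2-SVP in 264 pairs: at B3LYP-D3(BJ)/def2-TZVP the same member is lower in 236, the other in none, and the call is too close in 28; that count includes this pair.

For a pair of the class that was not counted, take the difference as it stands at B3LYP-D3(BJ)/def2-SVP and use that value at B3LYP-D3(BJ)/def2-TZVP: eight pairs out of ten stay within 0.9 kcal/mol; in 236 of the 264 ranked pairs the lower member stays the same; one reaction energy alone shifts by 8.3 kcal/mol in the median, at least double the 0.5 kcal/mol of a difference; the counts compare one setting with the other and give no verdict on either level.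

Carried over unchanged, this pair's difference would be off by 1.3 kcal/mol, outside the 0.9 kcal/mol allowed; the ranking is the same both times: the hydroxymethyl member lies lower at B3LYP-D3(BJ)/def2-SVP and at B3LYP-D3(BJ)/def2-TZVP.

How often such an estimate holds was counted on some computed cases of the class; for further cases it may hold less often.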